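The bonds to be made in `[CH:8]#[N+:9][CH2-:3].CS(=O)(=O)/[CH:4]=[CH:5]/C>>CS(=O)(=O)[C@@H:4]1[CH:8]=[N:9][CH2:3][C@H:5]1C` are C8-C4 and C3-C5, and none is broken outright. As drawn, from left to right, this step is a 1,3-dipolar cycloaddition of a nitrile ylide to an alkene. The left side holds two molecules. The nitrile ylide has three heavy atoms, with the formal positive charge on N9 and the formal negative charge on C3, a methylene end; C8, at its other end, bears one hydrogen. In the alkene, C4 bears a methanesulfonyl group and C5 a methyl group, and these two groups stand trans across the double bond. The right side holds one molecule, a five-membered cyclic imine whose ring runs through C4, C8, N9, C3 and C5. The new bond C8-C4 joins the hydrogen-bearing end of the ylide to the alkene carbon that bears sulfur, and the new bond C3-C5 joins the methylene end to the alkene carbon that bears the methyl group. C4-C5 drops to a single bond, and the triple bond at C8 stands as a carbon-nitrogen double bond in the product. The formal charges of the ylide are gone on the right, where N9 and C3 are neutral. C4 and C5 are stereocentres in the product, drawn with the methanesulfonyl and methyl groups trans on the ring. A single level serves throughout, B3LYP-D3(BJ)/def2-SVP in the gas phase, for geometries and harmonic frequencies too; a reaction energy here is the product side's energy less the reactant side's, taken between the separate, relaxed molecules of the two sides; throughout this class two molecules become one. This step has an electronic reaction energy of -72.2 kcal/mol; with zero-point energy it stands at -65.6 kcal/mol: a correction of +6.6 kcal/mol. Zero-point energy is what vibrations hold even at absolute zero; where two molecules join, part of their translation and rotation turns into new vibrations, which add to the product side's zero-point energy. Class aside, over 22,029 computed steps in which two molecules become one, none larger than 28 non-hydrogen atoms, the median of the corrections is +4.5 kcal/mol and four in five fall between +3.4 kcal/mol and +5.6 kcal/mol; a step of an unknown class can go by this: add 4.5 kcal/mol to its electronic reaction energy, give or take 1.1 kcal/mol. That margin comes from the classes counted, most of them cycloadditions, and holds less often outside them. +6.1 kcal/mol is the median correction of 262 counted steps of this one class; four in five of them lie from +5.6 kcal/mol to +6.6 kcal/mol; the step told here stands at the upper end of that range. The finer rule puts the reaction energy with zero-point energy of a further step of the class at its electronic reaction energy plus 6.1 kcal/mol, margin 0.5 kcal/mol, that range's farthest reach from its median; what the margin covers is the correction's spread, not the error of a reaction energy. For this step the coarser estimate is -67.7 kcal/mol, the computed value -65.6 kcal/mol: 2.1 kcal/mol away, outside the coarser rule's margin of 1.1 kcal/mol. With the class's median instead, -72.2 kcal/mol plus 6.1 kcal/mol makes -66.1 kcal/mol, 0.5 kcal/mol away from the computed -65.6 kcal/mol, inside the class's margin of 0.5 kcal/mol; here the class's rule comes nearer.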